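Note to self, the step as drawn: `C[N+:6](C)([CH2:1][CH3:5])[CH-:7]c1ccoc1>>[CH2:5]=[CH2:1].C[N:6](C)[CH2:7]c1ccoc1`.

On seeing these structures the forecaster thought that the carbanion carbon C7 would act as an internal base. It reasoned that C7 would take H5 off C5 while C1-N6 cleaved, and it expected N6 to relax to a neutral amine.

Reading the drawing: N6 carries the positive charge and four carbon substituents, namely two methyl groups, C1 of the ethyl group, and C7. C7 carries the negative charge, one hydrogen and the furan ring. C5 is the terminal carbon of the ethyl group, and H5 is one of its hydrogens. On the right stand `[CH2:5]=[CH2:1]` and the tertiary amine `C[N:6](C)[CH2:7]c1ccoc1`. One bond forms, H5-C7, and two break, H5-C5 and C1-N6. C5-C1 rises to a double bond.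

As drawn, from left to right, this step is an alpha',beta elimination of a free ammonium ylide over five centres, the ylide carbon taking the beta hydrogen, giving an alkene and a tertiary amine.

The forecaster pictured H5 moving through a cyclic arrangement of C7, N6, C1, C5 and H5, and it judged that arrangement geometrically comfortable. It reasoned that N6 and the furan ring would stabilise the carbanion, which would make C7 a somewhat weaker base than a bare ylide carbon. That weaker base should push the barrier up a little. The forecaster argued that going from separated charges to two neutral products should make the step strongly exothermic. It expected that to push the transition state toward the reactant side. Still, the forecaster reasoned that the carbon-nitrogen bond would need considerable stretching before H5 became acidic enough to transfer. The forecaster expected C1-N6 to be well on its way to breaking at the saddle point, while H5-C7 should be still clearly forming. The forecaster judged that the comfortable geometry and the charge neutralisation should keep the barrier in check. It concluded that the transition state would be central, with bond breaking advanced and bond making only partial.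

Now the calculation. What follows is electronic energy at B3LYP-D3(BJ)/def2-TZVP on geometries from B3LYP-D3(BJ)/def2-SVP in the gas phase wherever nothing else is named, with each barrier counted from the minimum at the reactant end of the path. By bond order is meant the Wiberg bond order in the IAO basis, by charge the IAO charge, at B3LYP-D3(BJ)/def2-SVP.

Over the whole path the calculation has a reaction energy of -34.4 kcal/mol in electronic energy between the minima at the two ends of the path at B3LYP-D3(BJ)/def2-TZVP//B3LYP-D3(BJ)/def2-SVP in the gas phase. How high is the saddle point on the way there? With the saddle point and the minima on both sides kept as optimised at B3LYP-D3(BJ)/def2-SVP, the barrier in electronic energy above the minimum at the reactant end of the path in the gas phase comes to 7.4 kcal/mol at B3LYP-D3(BJ)/def2-SVP, 8.1 kcal/mol at B3LYP/6-31G(d), 17.3 kcal/mol at M06-2X/def2-TZVP, 18.2 kcal/mol at ωB97M-V/def2-TZVP and 8.4 kcal/mol at B3LYP-D3(BJ)/def2-TZVP. The blind forecast of 24.0 kcal/mol for the barrier in electronic energy above the minimum at the reactant end of the path at B3LYP-D3(BJ)/def2-TZVP//B3LYP-D3(BJ)/def2-SVP in the gas phase lies 15.6 kcal/mol over the calculated value.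

Now the geometry of that saddle point, which has a single imaginary frequency of 236i cm-1. Take the nitrogen side, where the optimised structures give a C1-N6 distance of 1.54 Å at the reactant end of the path and a C1-N6 distance of 2.22 Å at the transition state. The forecast of 2.05 Å for C1-N6 is 0.17 Å shorter than the calculated value.

Then the hydrogen, which has two partners to look at. Its old partner shows an H5-C5 distance of 1.10 Å at the reactant end of the path and an H5-C5 distance of 1.19 Å at the transition state. Its new partner shows an H5-C7 distance of 1.10 Å at the product end of the path and an H5-C7 distance of 1.76 Å at the transition state. The forecast of 1.45 Å for H5-C7 is 0.31 Å shorter than the calculated value.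

Which motion carries the imaginary mode? Of the stretching of the three forming and breaking bonds in the imaginary mode, H5-C7 makes up 77%. Beside that, of the stretching of the three forming and breaking bonds in the imaginary mode, C1-N6 makes up 15%, and of the stretching of the three forming and breaking bonds in the imaginary mode, H5-C5 makes up 8%.

Next, the charges, atom by atom, each pair taken from the two points of the path. At the carbanion end stand C7 with a charge of -0.45 e at the reactant end of the path and C7 with a charge of -0.20 e at the transition state. At the nitrogen stand N6 with a charge of 0.09 e at the reactant end of the path and N6 with a charge of -0.04 e at the transition state. At the ethyl carbon bound to nitrogen stand C1 with a charge of -0.14 e at the reactant end of the path and C1 with a charge of -0.30 e at the transition state.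

How far has each bond come at the saddle point? The computed structure carries a bond order of 0.20 for H5-C7, a bond order of 0.73 for H5-C5 and a bond order of 0.33 for C1-N6. The carbon-carbon bond of the ethyl group has a bond order of 1.25 for C5-C1. In terms of progress, H5-C7 has made 21% of its change in bond order; H5-C5 has made 24% of its change in bond order; C1-N6 has made 64% of its change in bond order. On average the three forming and breaking bonds stand at 36% of their change in bond order, and the step has a synchronicity of 0.62 at the transition state. At the transition state, H5-C7 is less advanced than C1-N6, and at the transition state, C1-N6 is further along than H5-C5. At the transition state, H5-C5 and H5-C7 are about equally far along.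

On where the saddle point sits along the path, the blind forecast that the transition state would be central does not hold: the saddle point is early.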